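What the forecaster had before it was limited: the drawn reactant `N[C:6](=[O:7])[CH2:5][C:9](N)=O`, the drawn product `N[C:6]([O:7][C:9](N)=O)=[CH2:5]`, the bonds that change, and the method by which the case was to be treated. It had no optimised geometry, no energy and no bond order. The drawn structures themselves tell a plain story. In the reactant the methylene carbon C5 carries two carbamoyl groups, one through C6 and one through C9. In the product C9 is no longer attached to C5; it is attached to O7, the oxygen that was the carbonyl oxygen on C6. C9-O7 forms, C5-C9 breaks, C5-C6 rises to a double bond, and C6-O7 drops to a single bond. The reacting atoms C5, C6, O7 and C9 close a ring of four atoms at the saddle point.

From this the forecaster reasoned toward a barrier. It pictured the step as a carbamoyl group walking from carbon to oxygen in a single cyclic event, and it expected a tight four-centred arrangement of this kind to cost a great deal of energy. The forecaster argued that the amino group on C9 would support positive character at that carbon during the transfer. It thought likewise that the amino group on C6 would push electron density toward O7 and make that oxygen a good nucleophile. These two effects, the forecaster concluded, should keep the barrier beneath that of a plain alkyl shift. The forecaster judged the product to be poorer in energy than the starting diamide, and it inferred that the transition state should be late. On the geometry, the forecaster expected C5-C9 to be clearly stretched at the saddle point and expected the new contact C9-O7 to be fairly developed.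

The geometry comes first in the computed results. As to the course of the reaction, the path has a single stage. In the reactant minimum the optimised structure has C5-C9 measuring 1.54 Å at the reactant end of the path. At the saddle point the same bond appears as C5-C9 measuring 2.13 Å at the transition state. For this breaking bond, the forecast of 2.05 Å for C5-C9 came out 0.08 Å too short, which counts as a hit. The partner to consider next is the carbon-oxygen contact, which the saddle point shows as C9-O7 measuring 1.74 Å. The forecast of 1.85 Å for C9-O7 came out 0.11 Å too long, which counts as a hit. The completed bond is found as C9-O7 measuring 1.36 Å at the product end of the path.

Lengths alone do not say how far the bonding has changed, and a convention is needed for that question: by bond order is meant the Wiberg bond order in the IAO basis, by charge the IAO charge, at B3LYP-D3(BJ)/def2-SVP. The analysis of the saddle point yields C9-O7 with a bond order of 0.48 at the transition state and C5-C9 with a bond order of 0.37. The two bonds of the amide backbone that change their order appear as C5-C6 with a bond order of 1.26 and C6-O7 with a bond order of 1.26. Expressed as progress, C9-O7 has covered 47% of the way to its product bond order, and C5-C9 has covered 62% of the way to its product bond order. The same analysis assigns a synchronicity of 0.87 at the transition state. In the mean, on average the two forming and breaking bonds stand at 54% of their change in bond order at the transition state. Regarding the position of the saddle point along the path, the blind forecast that the transition state would be late does not hold: this is a central transition state.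

The energies remain, and they need their own convention: unless something else is named, an energy here is an electronic energy at ωB97M-V/def2-TZVP on geometries from B3LYP-D3(BJ)/def2-SVP in the gas phase, and a barrier is counted from the minimum at the reactant end of the path. Between the two minima the calculation finds a reaction energy in electronic energy between the minima at the two ends of the path at ωB97M-V/def2-TZVP//B3LYP-D3(BJ)/def2-SVP in the gas phase that comes to 23.5 kcal/mol. The height of the saddle point was evaluated with three functionals on one set of structures. The functional used for the geometries returns a barrier in electronic energy above the minimum at the reactant end of the path at B3LYP-D3(BJ)/def2-SVP in the gas phase that comes to 68.0 kcal/mol. A second functional yields a barrier in electronic energy above the minimum at the reactant end of the path at M06-2X/def2-TZVP//B3LYP-D3(BJ)/def2-SVP in the gas phase that comes to 69.1 kcal/mol. The third, the reference of this discussion, leads to a barrier in electronic energy above the minimum at the reactant end of the path at ωB97M-V/def2-TZVP//B3LYP-D3(BJ)/def2-SVP in the gas phase that comes to 68.4 kcal/mol. Against that value, the blind forecast of 45.0 kcal/mol for the barrier in electronic energy above the minimum at the reactant end of the path at ωB97M-V/def2-TZVP//B3LYP-D3(BJ)/def2-SVP in the gas phase came out 23.4 kcal/mol too low.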